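Start with the drawing. The diene `F[C:1]([CH:5]=[CH2:3])=[CH2:7]` is a butadiene with a fluorine on C1, an inner carbon, which is joined to C5 and doubly bonded to the methylene end C7. The other methylene end, C3, sits on C5 and carries only hydrogens. The partner `COC(=O)[CH:4]=[CH2:6]` is an acrylate ester: the ester group stands on C4, and C6 is the bare methylene end of its double bond.

Whichever way the two meet, a six-membered ring closes through C1, C3, C4, C5, C6 and C7. C5-C1 rises to a double bond, and each of C3-C5, C1-C7 and C4-C6 drops to a single bond. The fork lies in which ends pair up. On the two para paths the new bonds are C3-C4 and C7-C6. On the two meta paths they are C3-C6 and C7-C4. Each pairing can go endo or exo, with the diene s-cis in all four. That gives four named paths: endo para to `COC(=O)[C@@H]1CC=C(F)CC1`, endo meta to `COC(=O)[C@H]1CCC=C(F)C1`, exo para to `COC(=O)[C@H]1CC=C(F)CC1` and exo meta to `COC(=O)[C@@H]1CCC=C(F)C1`. The endo and exo products of each pairing are drawn as mirror images, but the hand shown is arbitrary, as each path gives both enantiomers.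

From the structures alone, the forecaster reasoned that the lone pairs of the fluorine would push density into the diene and onto C7. It thought that the ester group would make C6 the poorest site of the acrylate. The forecaster argued that pairing these two carbons should favour para over meta. The forecaster judged that a weak pi donor would give a small para advantage. It reasoned that the endo arrangement would gain a small stabilising interaction between the carbonyl and the diene. The forecaster judged that this endo gain would count for less than the para advantage. The forecaster expected that the barriers would rise from endo para through exo para and endo meta to exo meta.

Energies are given in electronic energy at ωB97M-V/def2-TZVP//B3LYP-D3(BJ)/def2-SVP in the gas phase, unless something else is named, and a barrier is counted from the separated molecules. The blind forecast that the barriers would rise in the order the endo para path, the exo para path, the endo meta path and the exo meta path stays open: the calculation does not settle it: in rising order of the barrier in electronic energy above the separated molecules at ωB97M-V/def2-TZVP//B3LYP-D3(BJ)/def2-SVP in the gas phase: the exo para path, 17.8 kcal/mol, and the endo para path, 18.0 kcal/mol, and the endo meta path, 18.2 kcal/mol, and the exo meta path, 18.6 kcal/mol, about the same.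

What do the transition states look like? By bond order is meant the Wiberg bond order in the IAO basis, at B3LYP-D3(BJ)/def2-SVP. The transition state is early in all four paths.

Take the endo para path, where C3-C4 and C7-C6 are the forming bonds. C3-C4 has made 25% of its change in bond order at the transition state of the endo para path, and C7-C6 has made 43% of its change in bond order. At the transition state of the endo para path, C3-C4 is less advanced than C7-C6. That structure has a synchronicity of 0.74 at the transition state of the endo para path, and the two forming bonds have made 34% of their change in bond order on average at the transition state of the endo para path.

The endo meta path pairs the carbons the other way, with C3-C6 and C7-C4 as its forming bonds. C3-C6 has made 43% of its change in bond order at the transition state of the endo meta path, and C7-C4 has made 27% of its change in bond order. Here the calculation has a synchronicity of 0.78 at the transition state of the endo meta path, and the two forming bonds have made 35% of their change in bond order on average at the transition state of the endo meta path.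

Back on the para pairing, the exo para path makes C3-C4 and C7-C6 again. C3-C4 has made 27% of its change in bond order at the transition state of the exo para path, and C7-C6 has made 44% of its change in bond order. C7-C6 is further along than C3-C4 at the transition state of the exo para path. This structure has a synchronicity of 0.75 at the transition state of the exo para path, and the two forming bonds have made 35% of their change in bond order on average at the transition state of the exo para path.

The exo meta path makes C3-C6 and C7-C4. C3-C6 has made 43% of its change in bond order at the transition state of the exo meta path, and C7-C4 has made 28% of its change in bond order. The optimised structure has a synchronicity of 0.79 at the transition state of the exo meta path, and the two forming bonds have made 35% of their change in bond order on average at the transition state of the exo meta path.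

How far apart do the two para paths sit? The barrier in electronic energy above the separated molecules at ωB97M-V/def2-TZVP//B3LYP-D3(BJ)/def2-SVP in the gas phase of the endo para path and that of the exo para path lie 0.2 kcal/mol apart, which counts as about the same. The exo para path and the endo para path lie too close to name a winner.

The meta paths go beside exo para next. The barrier in electronic energy above the separated molecules at ωB97M-V/def2-TZVP//B3LYP-D3(BJ)/def2-SVP in the gas phase of the endo meta path and that of the exo para path lie 0.4 kcal/mol apart, which counts as about the same. The barrier in electronic energy above the separated molecules at ωB97M-V/def2-TZVP//B3LYP-D3(BJ)/def2-SVP in the gas phase of the exo para path and that of the exo meta path lie 0.8 kcal/mol apart, which counts as about the same. The whole spread comes to a range of 0.8 kcal/mol between the lowest and the highest value of the barrier in electronic energy above the separated molecules at ωB97M-V/def2-TZVP//B3LYP-D3(BJ)/def2-SVP in the gas phase in the series.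

Then the far side of the barrier, the cyclohexene products with the fluorine on the ring double bond. In rising order of the reaction energy in electronic energy between the separate, relaxed molecules of the two sides at ωB97M-V/def2-TZVP//B3LYP-D3(BJ)/def2-SVP in the gas phase: the endo para path, -47.2 kcal/mol, and the exo para path, -47.1 kcal/mol, and the endo meta path, -46.8 kcal/mol, and the exo meta path, -46.8 kcal/mol, about the same. The small gap between the enantiomeric para products can only come from the conformers computed.

The geometries have barriers of their own. The calculation there has a barrier of 11.1 kcal/mol in electronic energy above the separated molecules at B3LYP-D3(BJ)/def2-SVP in the gas phase on the endo para path. Beside it stands a barrier of 11.2 kcal/mol in electronic energy above the separated molecules at B3LYP-D3(BJ)/def2-SVP in the gas phase on the endo meta path. There is also a barrier of 11.2 kcal/mol in electronic energy above the separated molecules at B3LYP-D3(BJ)/def2-SVP in the gas phase on the exo para path. And there is a barrier of 12.1 kcal/mol in electronic energy above the separated molecules at B3LYP-D3(BJ)/def2-SVP in the gas phase on the exo meta path.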